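Question: in the step `N#C[C:9]#[N+:2][O-:3].COC(=O)[C:7](F)=[CH2:5]>>COC(=O)[C@:7]1(F)[O:3][N:2]=[C:9](C#N)[CH2:5]1`, which bonds change, what structure results, and how high is the barrier?

C9-C5 and O3-C7 have to be made: these are the two bonds that form, and no bond breaks outright. C5-C7 drops to a single bond, and C9-N2, drawn as a triple bond in the reactant, stands as a double bond in the product. To see where these atoms sit, take the partners in turn. `N#C[C:9]#[N+:2][O-:3]` is a nitrile oxide: C9 carries the cyano group and is triply bonded to N2, N2 bears a formal positive charge, and O3, bonded to N2, bears a formal negative charge. `[CH2:5]=[C:7](F)C(=O)OC` is a methyl ester with a carbon-carbon double bond: C5 is the methylene end, and C7 carries the fluorine and the ester group. The chain C9, N2, O3 supplies three ring atoms and the pair C5, C7 supplies two, and a cycloaddition closes a ring of five atoms in the product `COC(=O)[C@@:7]1(F)[CH2:5][C:9](C#N)=[N:2][O:3]1`. Which end joins which is read from the drawing: the carbon end of the chain, C9, is joined to the methylene carbon C5, and the oxygen end, O3, is joined to C7, the carbon with the fluorine and the ester group. Read around the ring, the product runs O3, N2, C9, C5, C7 and back to O3, with N2 and C9 joined by a double bond. The cyano group stays on C9 and the ester group on C7. C7 now holds four different groups, O3, C5, fluorine and the ester, and the product is drawn as one of its two mirror forms. The formal charges of the reactant are gone from the product. In the calculation the step passes through one saddle point, where the reacting atoms form a ring of five atoms and the ester carbonyl group is s-cis to the reacting C5-C7 double bond.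

Energies are electronic, at B3LYP-D3(BJ)/def2-SVP; the barrier is counted from the complex of the two partners; each number in a solvent rests on single points at the gas-phase geometries and is set against the gas phase; 0.5 kcal/mol or less counts as about the same. The calculation finds a barrier of 15.0 kcal/mol in the gas phase for this step. In the conductor-like model acetonitrile lowers the barrier by 1.5 kcal/mol and toluene lowers it by 0.8 kcal/mol. In SMD acetonitrile lowers the barrier by 2.1 kcal/mol and toluene lowers it by 1.0 kcal/mol. For acetonitrile SMD leaves the barrier 0.6 kcal/mol below the conductor-like model's, the larger of the two gaps between the models. By charge is meant the IAO charge. The labelled atoms are C9, N2 and O3 of the nitrile oxide and C5 and C7 of the ester; at them C9-C5 and O3-C7 form, C5-C7 drops to a single bond, C9-N2 is a triple bond in the reactant and a double bond in the product, and N2-O3 is drawn single on both sides. At the transition state the labelled atoms bear about as much charge, signs aside, as at the reactant end of the path. In every 100 steps computed alike whose labelled atoms bear about as much charge, signs aside, at the transition state, acetonitrile in the conductor-like model lowers the barrier in 55, raises it in 12 and leaves it about the same in 33: this step belongs to the 55 with the lower barrier; in SMD acetonitrile lowers this step's barrier.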